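`COC(=O)[CH2:1][CH2:9][O:7][CH:6]=[O:5]`

Six atoms make up the ring in which everything happens at the saddle point: C1, H1, O5, C6, O7 and C9. The starting material `COC(=O)[CH2:1][CH2:9][O:7][CH:6]=[O:5]` carries a formate ester on the methylene carbon C9, and next door sits C1, which holds the methyl ester group and the hydrogen H1. With labels it reads `COC(=O)[CH2:1][CH2:9][O:7][CH:6]=[O:5]`. The carbonyl oxygen O5 of the formate can reach round to H1. Going round the ring, H1-O5 forms, H1-C1 breaks and C9-O7 breaks. C1-C9 rises to a double bond, O7-C6 rises to a double bond, and C6-O5 drops to a single bond. Out come the acrylate `C=CC(=O)OC` and formic acid `O=CO`. At the saddle point the carbonyl group of the methyl ester is s-cis to the forming C1-C9 double bond. All geometries come from B3LYP-D3(BJ)/def2-SVP in the gas phase; the other levels are single points on those structures.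

For anyone planning to use such an elimination, two questions are open. How high is the barrier? And how does the number differ with the level named beside it?

A word on conventions comes before any energy: what follows is electronic energy at B3LYP-D3(BJ)/def2-SVP in the gas phase wherever nothing else is named, with each barrier counted from the reactant at its lowest located minimum.

The shifts go ahead of the barriers. For the first of the other levels, going from B3LYP-D3(BJ)/def2-SVP to M06-2X/6-31G(d)//B3LYP-D3(BJ)/def2-SVP, in electronic energy in the gas phase, raises the barrier, counted from the reactant at its lowest located minimum, by 8.1 kcal/mol. For the next, going from B3LYP-D3(BJ)/def2-SVP to PBE0-D3(BJ)/def2-TZVP//B3LYP-D3(BJ)/def2-SVP, in electronic energy in the gas phase, moves the barrier, counted from the reactant at its lowest located minimum, by 0.3 kcal/mol, which counts as about the same. Then come the two levels of the range-separated family. In the calculation, going from B3LYP-D3(BJ)/def2-SVP to ωB97X-D/def2-SVP//B3LYP-D3(BJ)/def2-SVP, in electronic energy in the gas phase, raises the barrier, counted from the reactant at its lowest located minimum, by 3.3 kcal/mol. With the triple-zeta member, going from B3LYP-D3(BJ)/def2-SVP to ωB97M-V/def2-TZVP//B3LYP-D3(BJ)/def2-SVP, in electronic energy in the gas phase, raises the barrier, counted from the reactant at its lowest located minimum, by 3.2 kcal/mol.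

Now the barriers themselves. At the geometry's own level the step has a barrier in electronic energy above the reactant at its lowest located minimum at B3LYP-D3(BJ)/def2-SVP in the gas phase that comes to 42.0 kcal/mol. The first single point yields a barrier in electronic energy above the reactant at its lowest located minimum at M06-2X/6-31G(d)//B3LYP-D3(BJ)/def2-SVP in the gas phase that comes to 50.1 kcal/mol. The second comes out with a barrier in electronic energy above the reactant at its lowest located minimum at PBE0-D3(BJ)/def2-TZVP//B3LYP-D3(BJ)/def2-SVP in the gas phase that comes to 41.7 kcal/mol. The third shows a barrier in electronic energy above the reactant at its lowest located minimum at ωB97X-D/def2-SVP//B3LYP-D3(BJ)/def2-SVP in the gas phase that comes to 45.3 kcal/mol. The fourth has a barrier in electronic energy above the reactant at its lowest located minimum at ωB97M-V/def2-TZVP//B3LYP-D3(BJ)/def2-SVP in the gas phase that comes to 45.1 kcal/mol.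

What does the step cost or return from end to end, one molecule on the left and two on the right? The geometry's own level finds a 19.5 kcal/mol reaction energy in electronic energy between the separate, relaxed molecules of the two sides at B3LYP-D3(BJ)/def2-SVP in the gas phase. Next stands a 24.9 kcal/mol reaction energy in electronic energy between the separate, relaxed molecules of the two sides at M06-2X/6-31G(d)//B3LYP-D3(BJ)/def2-SVP in the gas phase. Then comes an 18.2 kcal/mol reaction energy in electronic energy between the separate, relaxed molecules of the two sides at PBE0-D3(BJ)/def2-TZVP//B3LYP-D3(BJ)/def2-SVP in the gas phase. The computed value after that is a 20.9 kcal/mol reaction energy in electronic energy between the separate, relaxed molecules of the two sides at ωB97X-D/def2-SVP//B3LYP-D3(BJ)/def2-SVP in the gas phase. The series closes with a 17.0 kcal/mol reaction energy in electronic energy between the separate, relaxed molecules of the two sides at ωB97M-V/def2-TZVP//B3LYP-D3(BJ)/def2-SVP in the gas phase.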